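`Br[C:5]([CH:6]=[CH2:4])=[CH2:8].CC/[CH:2]=[CH:3]/C=O>>CC[C@H:2]1[CH2:8][C:5](Br)=[CH:6][CH2:4][C@@H:3]1C=O`

`Br[C:5]([CH:6]=[CH2:4])=[CH2:8].O=C/[CH:3]=[CH:2]/C(F)(F)F>>O=C[C@H:3]1[CH2:4][CH:6]=[C:5](Br)[CH2:8][C@@H:2]1C(F)(F)F`

One class holds both reactions shown: taken from left to right as drawn, either one is a Diels-Alder reaction.

The single change between the two structures stands on C2: the ethyl member carries an ethyl group there, the trifluoromethyl member a trifluoromethyl group. On the left-hand side of each reaction stand two separate molecules. One is a chain of four carbons, C8, C5, C6 and C4, with bromine on C5 and double bonds C5-C8 and C4-C6. The other has the double bond C3-C2, with a formyl group on C3 and the varied group on C2. The right-hand side holds one molecule, a six-membered carbon ring running C2, C8, C5, C6, C4, C3. In both reactions two bonds form, C4-C3 and C8-C2. The double bonds C5-C8, C4-C6 and C3-C2 are gone: each of the three drops to a single bond. C6-C5 rises to a double bond. The changed group sits directly on C2, an atom whose bonds change: on the left-hand side it is attached to a carbon of the double bond C3-C2, on the right-hand side to a ring carbon bonded to C8 and C3.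

For both members the reaction energy is taken between the separate, relaxed molecules of the two sides, right-hand side less left-hand side; the structures of reactants and products were optimised once, at B3LYP-D3(BJ)/def2-SVP, and both levels use them; reaction energies are ranked with their signs, the more negative being the lower, and not ranked at 1.0 kcal/mol or less apart; only the level changes; the reaction energies stay electronic and in the gas phase. At B3LYP-D3(BJ)/def2-SVP the reaction energy of the ethyl member is -42.7 kcal/mol and that of the trifluoromethyl member -50.8 kcal/mol: a difference of 8.1 kcal/mol, and the trifluoromethyl member lies lower. At B3LYP-D3(BJ)/def2-TZVP, -34.3 kcal/mol is computed as the reaction energy of the ethyl member, -40.8 kcal/mol as that of the trifluoromethyl member: the trifluoromethyl member is lower in reaction energy by 6.5 kcal/mol. The difference, the trifluoromethyl member's reaction energy less the ethyl member's, is what a formal exchange would cost or give: the trifluoromethyl member's reaction forwards together with the ethyl member's backwards. The step from B3LYP-D3(BJ)/def2-SVP to B3LYP-D3(BJ)/def2-TZVP changes the reaction energy of the ethyl member by +8.4 kcal/mol and that of the trifluoromethyl member by +10.0 kcal/mol; the difference reads -8.1 kcal/mol at B3LYP-D3(BJ)/def2-SVP and -6.5 kcal/mol at B3LYP-D3(BJ)/def2-TZVP and so changes by 1.6 kcal/mol. From 3,825 reactions of this class 3,580 pairs were formed and counted: one reaction energy shifts by 7.7 kcal/mol and a pair's difference by 0.4 kcal/mol (median sizes); in eight pairs out of ten the difference changes by 0.9 kcal/mol at most; a lower member can be named at B3LYP-D3(BJ)/def2-SVP in 2,304 pairs: at B3LYP-D3(BJ)/def2-TZVP the same member is lower in 2,049, the other in 27, and the call is too close in 228; this pair is part of that count. Looking ahead to the next pair of this class, estimate the difference at B3LYP-D3(BJ)/def2-TZVP by the one at B3LYP-D3(BJ)/def2-SVP; eight times out of ten the two lie within 0.9 kcal/mol; in 2,049 of the 2,304 ranked pairs the lower member stays the same; the 0.4 kcal/mol of a difference compares with 7.7 kcal/mol for a reaction energy on its own: at least double; the accuracy of either level is not what these counts test. In this pair the difference changes by 1.6 kcal/mol, outside the rule's 0.9 kcal/mol; and the trifluoromethyl member keeps the lower reaction energy from B3LYP-D3(BJ)/def2-SVP to B3LYP-D3(BJ)/def2-TZVP.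

How often such an estimate holds was counted on some computed cases of the class; for further cases it may hold less often.

The reaction energies are better taken from ωB97M-V/def2-TZVP, which on the same geometries gives -44.0 kcal/mol for the ethyl member and -50.7 kcal/mol for the trifluoromethyl member.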